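`[N-:1]=[N+:2]=[O:7].CN(C)C(=O)[CH:8]=[CH2:5]`

The ring in which the bonds change has five atoms, O7, N2, N1, C5 and C8, and it closes in the reaction as drawn: `[N-:1]=[N+:2]=[O:7].CN(C)C(=O)[CH:8]=[CH2:5]>>CN(C)C(=O)[C@H:8]1[O:7][N:2]=[N:1][CH2:5]1`. The step drawn here, read from left to right, is a 1,3-dipolar cycloaddition of nitrous oxide to an alkene.

The left side holds two molecules. Nitrous oxide, `[N-:1]=[N+:2]=[O:7]`, is an open chain of three atoms with N2 at its centre and with N1 and O7 as its ends; the drawing places a negative formal charge on N1 and a positive formal charge on N2. The alkene is an acrylamide, `CN(C)C(=O)[CH:8]=[CH2:5]`, with its double bond between C8 and C5. The right side holds one molecule, `CN(C)C(=O)[C@H:8]1[O:7][N:2]=[N:1][CH2:5]1`, a five-membered ring that carries no formal charge on any atom.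

Two bonds form: O7-C8 joins the oxygen end of the chain to the alkene carbon that bears the substituent, and N1-C5 joins the nitrogen end of the chain to the methylene end of the alkene. O7-N2 drops to a single bond, and C8-C5 drops to a single bond; neither pair of atoms comes apart in the drawing. C8 carries the dimethylamide group and one hydrogen, while C5 carries two hydrogens and no substituent. In the product C8 is a stereocentre, and the drawing gives it one configuration.

The level is B3LYP-D3(BJ)/def2-SVP in the gas phase, for geometries and harmonic frequencies too; the two reaction energies told here are taken between the separate, relaxed molecules of the two sides, as the product side's energy less the reactant side's; in this class two molecules become one; each species counts as an ideal gas at 1 atm, 298.15 K. In electronic energy the reaction energy is -8.7 kcal/mol, in free energy 5.7 kcal/mol: this step's correction comes to +14.4 kcal/mol. Two molecules end as one, so free motion has turned into vibration: the entropy term alone comes to +12.5 kcal/mol; zero-point energy and thermal enthalpy make up the other +1.9 kcal/mol of the correction. Across all classes, over 22,021 computed steps in which two molecules become one (none larger than 28 non-hydrogen atoms), +18.1 kcal/mol is the median correction, and from +16.1 kcal/mol to +19.7 kcal/mol lie four in five; so a step of no known class is estimated by its electronic reaction energy plus 18.1 kcal/mol, with 2.0 kcal/mol as the margin. That margin comes from the classes counted, most of them cycloadditions, and does not hold for every class: many steps that join two molecules add only about 15 kcal/mol. Among 152 counted steps of this class the median correction is +14.3 kcal/mol; +13.6 kcal/mol to +15.3 kcal/mol holds four in five; this step's own correction lies inside that range. The finer rule puts the reaction energy in free energy of a further step of the class at its electronic reaction energy plus 14.3 kcal/mol, margin 1.0 kcal/mol, as far as that range reaches from the median; it is the correction's spread that the margin measures: how accurate the reaction energy is at this level is another matter. On this step, by the count of molecules alone, -8.7 kcal/mol plus 18.1 kcal/mol gives 9.4 kcal/mol, 3.7 kcal/mol from the computed 5.7 kcal/mol: outside the count's margin of 2.0 kcal/mol. With the class's median instead, -8.7 kcal/mol plus 14.3 kcal/mol makes 5.6 kcal/mol, 0.1 kcal/mol away from the computed 5.7 kcal/mol, inside the class's margin of 1.0 kcal/mol; on this step the class's rule is the closer of the two.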